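Which bonds change in `CC[C:7](C)=[N+:4]=[N-:1].CO[CH:3]=[CH2:9]>>CC[C@:7]1(C)[N:4]=[N:1][CH2:9][C@H:3]1OC`, and how high is the barrier of this step?

C7 carries a methyl group and an ethyl group and holds no hydrogen. It is doubly bonded to N4, which bears the formal plus charge, and N4 is doubly bonded to the terminal N1, which bears the formal minus charge. On the other side, C3 carries one hydrogen and the methoxy group, attached through its oxygen, and it is doubly bonded to C9, the methylene end. The diazo group thus offers three atoms in a row, C7, N4 and N1, and the alkene offers two, C3 and C9.

The product `CC[C@:7]1(C)[N:4]=[N:1][CH2:9][C@H:3]1OC` joins the ends of the one unit to the ends of the other: C7 is bonded to C3, and N1 is bonded to C9. C7-C3 forms and N1-C9 forms, and a five-membered ring closes, running C7, N4, N1, C9, C3 and back to C7. C7-N4 drops to a single bond, and C3-C9 drops to a single bond. The methoxy group therefore stands on the ring carbon next to C7, the carbon with the methyl and ethyl groups, while the methylene carbon C9 stands next to N1. C7 and C3 each have four different neighbours in the product, and both are drawn as stereocentres. The formal charges of the reactant are gone: the product is drawn with neutral nitrogens. Every atom of both reactants stays in the product. At the saddle point of this step, C7, N4, N1, C9 and C3 form a ring of five atoms.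

Energies are electronic, at B3LYP-D3(BJ)/def2-SVP; the barrier is counted from the complex of the two partners; each number in a solvent rests on single points at the gas-phase geometries and is set against the gas phase; 0.5 kcal/mol or less counts as about the same. The calculation gives this addition a barrier of 19.5 kcal/mol in the gas phase. In acetonitrile the conductor-like model leaves the barrier unchanged to the tenth of a kcal/mol and SMD lowers it by 0.2 kcal/mol: both count as about the same as in the gas phase. In toluene the conductor-like model leaves the barrier unchanged to the tenth of a kcal/mol and SMD lowers it by 0.1 kcal/mol: both count as about the same as in the gas phase. Acetonitrile and toluene leave the barrier about where the other does, 0.0 kcal/mol apart, both in the conductor-like model. N4-N1 is drawn as a double bond in both the reactant and the product. By charge is meant the IAO charge. The labelled atoms are C7, N4 and N1 of the diazo group and C3 and C9 of the alkene; at them C7-C3 and N1-C9 form, and C7-N4 and C3-C9 drop to single bonds. The labelled atoms bear 0.30 e less charge, whatever its sign, at the transition state than at the reactant end of the path. Take 100 steps computed alike whose labelled atoms bear over 0.10 e less charge, signs aside, at the transition state: acetonitrile in the conductor-like model lowers the barrier in 31 of them, leaves it about the same in 36 and raises it in 33; this step is among the 36 with about the same barrier; in SMD acetonitrile leaves this step's barrier about the same.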